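Take the bonds that have to be made and broken in `[BH3-:6][NH3+:8].COC[C@H](C)[CH:4]=[O:7]>>[BH2:6][NH2:8].COC[C@H](C)[CH2:4][OH:7]`: H8-O7 and H6-C4 form, H8-N8 and B6-H6 break. As drawn, from left to right, this step is a transfer of two hydrogens from an amine borane to a carbonyl group.

Now read the two partners. What is the molecule on the left? It is ammonia borane, `[BH3-:6][NH3+:8]`: boron B6 is bonded to nitrogen N8, B6 carries a formal negative charge and N8 a formal positive one. Three hydrogens sit on each of these two atoms. You need one from each: H6 on B6 and H8 on N8. The other two on B6 and the other two on N8 stay where they are.

And the other partner? `COC[C@H](C)[CH:4]=[O:7]` is an aldehyde. C4 is the carbonyl carbon, double-bonded to O7. What sits on C4? One hydrogen, O7 and a carbon branch. That neighbouring carbon is a stereocentre, and it bears a hydrogen, a methyl group and a methoxymethyl group. O7 is bonded to C4 alone.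

Follow the two hydrogens, then. H6 leaves B6 and ends on C4. H8 leaves N8 and ends on O7. Each end of the carbonyl group thus receives one hydrogen: carbon takes the one from boron, oxygen the one from nitrogen. C4-O7 drops to a single bond. What stands on the right-hand side? Two molecules go in and two come out. One is `COC[C@H](C)[CH2:4][OH:7]`, a primary alcohol: C4 now bears two hydrogens, the former H6 among them, and O7 bears the former H8. The stereocentre next to C4 carries the same groups on both sides of the arrow. The other product is `[BH2:6][NH2:8]`, aminoborane: B6 and N8 each keep two hydrogens, and the formal charges of the left side are gone. Compare the neighbours as well: C4 has three on the left and four on the right, O7 has one and then two, and B6 and N8 each go from four to three. The two transfers belong to this one step.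

At B3LYP-D3(BJ)/def2-SVP in the gas phase: electronic energies, counted from the complex of the two partners; a bond's progress is the share made of its change in Wiberg bond order between the path's two ends. 11.5 kcal/mol is the barrier, -14.5 kcal/mol the reaction energy. At the saddle point H8-O7 measures 1.36 Å (bond order 0.29), H6-C4 measures 1.42 Å (bond order 0.40), H8-N8 measures 1.15 Å (bond order 0.60) and B6-H6 measures 1.35 Å (bond order 0.54). 36%: so far, on the mean, the four forming and breaking bonds have come at the saddle point; over 235 steps of the class, computed alike, the median is 38%, and the middle eight tenths run from 34% to 40%: this step lies inside that span. Halved at the median of their reaction energies, -17.5 kcal/mol, these steps show a median of 36% at the saddle points of the more downhill half and of 39% in the other half: in this class the bonds have come less far at the saddle points of the more downhill steps; this step is of the less downhill half. Three classes, computed alike and ordered by their median reaction energies, each with that median and, behind it, the median of how far the bonds have come at its saddle points: 292 steps of the kind a [4+2] cycloaddition of an alpha-oxoketene with an alkyne to a 4H-pyran-4-one: -58.4 kcal/mol, 24%; this step's own class, 235 steps: -17.5 kcal/mol, 38%; 184 steps of the kind a [1,5]-sigmatropic shift of an acyl group around a cyclopentadiene ring: -2.7 kcal/mol, 49%. On a next step of this step's class allow for 4 points to either side of the class's median: eight of ten or more of its steps lie within that; less far the more downhill that next step is.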